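`O=[N+]([O-])c1ccc([C:7]#[CH:8])cc1.Cl[B:5](Cl)[Cl:6]`

Start with what sits on the two alkyne carbons. C7 carries a six-membered benzene ring, and that ring has a nitro group at the position opposite C7, drawn with a formal plus charge on nitrogen and a formal minus charge on one oxygen. C8 is the terminal carbon of the alkyne and carries one hydrogen. The partner is boron trichloride: B5 has three bonds, all to chlorine, and one of those chlorines is labelled Cl6. The reaction as drawn is `O=[N+]([O-])c1ccc([C:7]#[CH:8])cc1.Cl[B:5](Cl)[Cl:6]>>O=[N+]([O-])c1ccc(/[C:7](=[CH:8]/[B:5](Cl)Cl)[Cl:6])cc1`. As drawn, from left to right, this step is a haloboration of an alkyne, boron and the halogen adding to one side over four centres.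

Two bonds form and one breaks. C8-B5 forms between the terminal carbon and boron. B5-Cl6 breaks, and C7-Cl6 forms, so the labelled chlorine ends up on carbon. The triple bond between the two alkyne carbons is also affected: C8-C7 drops to a double bond. What is new in the product is a chlorinated alkene carbon and a boron-bearing alkene carbon. C7 now bears the ring and Cl6, C8 bears its hydrogen and B5, and B5 bears two chlorines besides C8. The double bond is drawn with Cl6 and B5 on the same side, and with the ring and B5 across from each other.

Both barriers are electronic energies in the gas phase, counted from the separated molecules, on geometries from B3LYP-D3(BJ)/def2-SVP. 19.1 kcal/mol at M06-2X/def2-TZVP, 15.3 kcal/mol at ωB97M-V/def2-TZVP: this step's barrier moves by -3.8 kcal/mol between the two. Its class, 87 steps computed alike, has a median of -2.5 kcal/mol for that change, with eight of ten from -3.2 kcal/mol to -1.9 kcal/mol: this step lies under the lower end of that span. What carries over to a next step computed alike is the barrier at M06-2X/def2-TZVP plus the class's median, with an allowance of 0.7 kcal/mol, as an estimate of the barrier at ωB97M-V/def2-TZVP: eight of ten or more of the steps counted came within the allowance. Taken as it is, this step's barrier at M06-2X/def2-TZVP misses the one at ωB97M-V/def2-TZVP by 3.8 kcal/mol; the class's median added gives a sum of 16.6 kcal/mol, 1.3 kcal/mol away: outside the allowance. This step is not among the 87 steps counted.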